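On both sides of this step the aromatic ring keeps its methoxy group and, next to it, its cyclohexane ester, and the boron ring keeps its oxygens and its methyl groups. You asked what actually moves, and with those parts set aside the answer sits in a tiny corner of the drawing.

`[Cu:1]<-1(<-[CH2:5]=[CH:4]1Cc1ccc(OC(=O)C2CCCCC2)c(OC)c1)([B:3]1OC(C)(C(C)(O1)C)C)<-[P:2](C)(C)C>>[Cu:1](<-[P:2](C)(C)C)[C@H:4](Cc1cc(OC)c(cc1)OC(C1CCCCC1)=O)[CH2:5][B:3]1OC(C)(C(O1)(C)C)C`

In the starting complex Cu1 holds trimethylphosphine. Cu1 also holds B3 directly and grips the alkene side-on through C4 and C5. C4 carries the methylene link to the aromatic ring, and C5 is the bare end of the alkene. As drawn, C5-B3 forms, and Cu1-B3 and Cu1-C5 break. In the end drawing Cu1 sits on C4, which now has a defined hand, and the boron ring hangs from the end of the chain. The drawing shows an insertion of an alkene into a copper-boron bond that leaves copper on the inner carbon.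

Next comes the origin of the figures we are about to read. Both energies and geometries were taken from a neural network potential named OrbMol v2. That was the first stage of the work, and a second stage followed it. OrbMol v2 approximates ωB97M-V/def2-TZVPD; a small network trained at that level on like steps corrected energies and geometries alike. All three points were computed with paired spins, as a singlet.

The drawing leaves several matters open, and we can take them one at a time. Was the other way round tried as well? The direction of addition was set by the drawing and not found by the calculation, and the direction with Cu1 on C5 is not told here. Does copper keep its hold on boron on the way up? Cu1-B3 is 2.04 Å in the reactant form and 2.06 Å at the saddle point. When does the metal let go of the bare end of the alkene? Cu1-C5 goes from 2.07 Å in the reactant form to 1.99 Å in the transition structure and to 3.04 Å in the product form. How far has the alkene opened along the path? C4-C5 is 1.37 Å in the reactant form, 1.48 Å at the saddle and 1.56 Å in the product form. How does the carbon that keeps the metal behave? Cu1-C4 comes to 2.01 Å in the transition state, against 2.15 Å in the reactant form and 1.97 Å in the product form. What does the ligand on the far side of copper do meanwhile? In the reactant form Cu1-P2 is 2.26 Å, at the transition state 2.17 Å, in the product form 2.22 Å. And how far has the new bond come? In the product form C5-B3 reads 1.55 Å. No length is given for C5-B3 at the transition state, where the method is less sure.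

That leaves the energies, and one word on how to read them. Barriers count from the starting minimum, as gas-phase electronic energy. The step has to clear a 15.3 kcal/mol barrier. The path started from a single initial conformer. Counted from the start, the final form is 14.8 kcal/mol lower.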